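Student: Which bonds have to be made and broken to get from one side to the other in `C[CH2:5][S:6][S@:8](c1cccc(C(F)(F)F)c1)=[O:3]>>C[CH:5]=[S:6].FC(F)(F)c1cccc([S:8][OH:3])c1`?

Tutor: H5-O3 is the bond to make, and H5-C5 and S6-S8 are the two to break. The step drawn here, read from left to right, is a syn elimination of a thiosulfinate over five centres, giving a thiocarbonyl compound and a sulfenic acid. Take the left side, a single molecule. An ethyl group sits on S6, and S6 is bonded to S8. C5 is the methylene carbon of that ethyl group: it is bonded to S6, to the methyl carbon and to two hydrogens, and H5 is the one of these two that reacts. S8 has three partners as drawn: S6, the oxygen O3 through a double bond, and a carbon of a benzene ring. That ring bears a trifluoromethyl group meta to S8. S8 is drawn as a stereocentre with a defined configuration. Now the right side, which holds two separate molecules. In the thiocarbonyl compound, C5-S6 rises to a double bond. C5 has S6, the methyl carbon and one hydrogen as its neighbours, and S6 has C5 alone. In the sulfenic acid, H5 has passed from C5 to O3. O3 is drawn there with a single bond to S8 and with the former H5 as its second neighbour. S8 has two neighbours, O3 and the ring carbon, and it carries no stereo mark. All energies are electronic energies in the gas phase; one set of geometries, optimised at B3LYP-D3(BJ)/def2-SVP, serves both levels; a reaction energy is the difference between the separate, relaxed molecules of the two sides. At B3LYP-D3(BJ)/def2-SVP this step's reaction energy is 13.7 kcal/mol; at B3LYP-D3(BJ)/def2-TZVP it is 21.8 kcal/mol: the reaction energy shifts by +8.1 kcal/mol. Over 96 counted steps of this class, the shift has its median at +7.0 kcal/mol; +5.5 kcal/mol to +8.2 kcal/mol holds eight of ten; this step, one of those counted, lies inside that span. Given a further step of the class, the estimate of the reaction energy at B3LYP-D3(BJ)/def2-TZVP is the value at B3LYP-D3(BJ)/def2-SVP plus 7.0 kcal/mol, usually to within 1.5 kcal/mol (how far that span reaches from its median); it is the shift's spread that the margin measures: how near either level comes to the true value is another matter. This step by the rule: 13.7 kcal/mol plus 7.0 kcal/mol comes to 20.7 kcal/mol; the calculation at B3LYP-D3(BJ)/def2-TZVP has 21.8 kcal/mol; the two values lie 1.1 kcal/mol apart, inside the margin; the rule aside, 8.1 kcal/mol separates the value at B3LYP-D3(BJ)/def2-SVP from the value at B3LYP-D3(BJ)/def2-TZVP.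

How often such an estimate holds was counted on some computed cases of the class; for further cases it may hold less often.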